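Start with what is drawn. The reactant `C=[CH:7][N:2](O)[C:9](C)=O` has a nitrogen, N2, that carries three groups: a hydroxyl group, a vinyl group attached through C7, and an acetyl group attached through its carbonyl carbon C9. C7 holds one hydrogen, H7, and is double-bonded to a terminal methylene. C9 holds a methyl group and the carbonyl oxygen.

The products are `C[CH:9]=O` and `C=[C:7]=[N:2]O`. Reading one side against the other shows what has to happen. The acetyl group leaves the nitrogen, so N2-C9 breaks. The hydrogen on the vinyl carbon goes with it: C7-H7 breaks and C9-H7 forms, which turns the acetyl group into an aldehyde. What stays is a chain in which C7 keeps its double bond to the methylene, and N2-C7 rises to a double bond, with the hydroxyl group still on the nitrogen.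

H7, C7, N2 and C9 are the atoms that take part. At the saddle point the reacting atoms form a ring of four atoms, with the hydrogen passing across from C7 to C9.

How high is the climb for such a hydrogen transfer, and where do the two fragments end up against the starting amide? A word on conventions comes before any energy: energies are given in electronic energy at B3LYP-D3(BJ)/def2-SVP in the gas phase, unless something else is named, and a barrier is counted from the minimum at the reactant end of the path. The geometries were optimised at B3LYP-D3(BJ)/def2-SVP, and every other level is a single point on those structures. At the geometry's own level the step has a barrier in electronic energy above the minimum at the reactant end of the path at B3LYP-D3(BJ)/def2-SVP in the gas phase that comes to 97.3 kcal/mol. For the fragments at the product end the calculation finds a reaction energy of 37.0 kcal/mol in electronic energy between the minima at the two ends of the path at B3LYP-D3(BJ)/def2-SVP in the gas phase.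

What does the dispersion correction contribute here? Leaving it out produces a barrier in electronic energy above the minimum at the reactant end of the path at B3LYP/def2-SVP//B3LYP-D3(BJ)/def2-SVP in the gas phase that comes to 97.3 kcal/mol. Put as a shift, at B3LYP-D3(BJ)/def2-SVP, in electronic energy, the D3(BJ) dispersion term moves the barrier, counted from the minimum at the reactant end of the path, by 0.0 kcal/mol, which counts as about the same. The corresponding result for the products is a reaction energy of 35.0 kcal/mol in electronic energy between the minima at the two ends of the path at B3LYP/def2-SVP//B3LYP-D3(BJ)/def2-SVP in the gas phase.

How does the number look at the two levels with the triple-zeta basis? The next level in line yields a barrier in electronic energy above the minimum at the reactant end of the path at M06-2X/def2-TZVP//B3LYP-D3(BJ)/def2-SVP in the gas phase that comes to 98.2 kcal/mol. Against the geometry's own level, in electronic energy in the gas phase, the change from B3LYP-D3(BJ)/def2-SVP to M06-2X/def2-TZVP//B3LYP-D3(BJ)/def2-SVP moves the barrier, counted from the minimum at the reactant end of the path, by 1.0 kcal/mol, which counts as about the same. Its value for the products is a reaction energy of 38.5 kcal/mol in electronic energy between the minima at the two ends of the path at M06-2X/def2-TZVP//B3LYP-D3(BJ)/def2-SVP in the gas phase.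

The remaining level returns a barrier in electronic energy above the minimum at the reactant end of the path at ωB97M-V/def2-TZVP//B3LYP-D3(BJ)/def2-SVP in the gas phase that comes to 96.7 kcal/mol, along with a reaction energy of 37.3 kcal/mol in electronic energy between the minima at the two ends of the path at ωB97M-V/def2-TZVP//B3LYP-D3(BJ)/def2-SVP in the gas phase. As for the shift, in electronic energy in the gas phase, the change from B3LYP-D3(BJ)/def2-SVP to ωB97M-V/def2-TZVP//B3LYP-D3(BJ)/def2-SVP moves the barrier, counted from the minimum at the reactant end of the path, by 0.6 kcal/mol, which counts as about the same.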